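`C[Si](C)(C)O[C@@H:2]1[C:4](C)=[CH:8][O:1]1>>C[Si](C)(C)O/[CH:2]=[C:4](\C)[CH:8]=[O:1]`

`CC(C)(C)O[C@@H:2]1[C:4](C)=[CH:8][O:1]1>>CC(C)(C)O/[CH:2]=[C:4](\C)[CH:8]=[O:1]`

As drawn, from left to right, either reaction is a four-electron ring opening of a 2H-oxete.

What stays the same in the trimethylsiloxy member and the tert-butoxy member is the ring and the way it opens. Each reactant holds a four-membered ring of one oxygen and three carbon atoms, with one carbon-carbon double bond inside it. In both, O1 is joined to C2 and to C8, C4 and C8 are doubly bonded, C4 carries a methyl group, C8 carries a hydrogen, and C2 carries a hydrogen and an oxygen-linked group outside the ring. The one bond that breaks is O1-C2, and no new bond forms between atoms that were unconnected. O1-C8 rises to a double bond, C4-C2 rises to a double bond, and C8-C4 drops to a single bond.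

The one group that is changed stands directly on C2, an end of the bond that breaks. In the trimethylsiloxy member, its oxygen is bonded to a silicon atom bearing three methyl groups; in the tert-butoxy member, that oxygen is bonded to a carbon atom bearing three methyl groups. Each product is an open chain: an aldehyde with C8 as its carbonyl carbon and O1 as its oxygen, and with the changed group still on C2.

The kind of energy and the level stay the same throughout: electronic energy, at B3LYP-D3(BJ)/def2-SVP; a barrier means, for both members, the height above the reactant at its lowest located minimum; which barrier is the lower is said only for gaps over 1.0 kcal/mol; one set of geometries, from the gas phase, serves both media. In the gas phase the barrier is 14.7 kcal/mol for the trimethylsiloxy member and 11.3 kcal/mol for the tert-butoxy member; the tert-butoxy member's is the lower by 3.4 kcal/mol. In a conductor-like polarizable continuum model of acetonitrile one finds a barrier of 12.3 kcal/mol for the trimethylsiloxy member and of 9.1 kcal/mol for the tert-butoxy member; the tert-butoxy member's is the lower by 3.2 kcal/mol. Going from the gas phase to the conductor-like model of acetonitrile, the barrier of the trimethylsiloxy member moves by -2.4 kcal/mol, that of the tert-butoxy member by -2.2 kcal/mol; taken as the tert-butoxy member's barrier less the trimethylsiloxy member's, the gap is -3.4 kcal/mol in the gas phase and -3.2 kcal/mol in the conductor-like model of acetonitrile, a move of 0.2 kcal/mol. For the 368 pairs counted in this class, which 264 reactions make up, a gap moves by 0.4 kcal/mol in the median where a barrier moves by 1.8 kcal/mol (sizes alone), and by 0.9 kcal/mol or less in eight pairs of ten; where the gap is called in the gas phase, in 296 pairs, the order holds in the conductor-like model of acetonitrile in 287, turns in none and is too close to call in 9; this pair is among those counted. If a further pair of this class is in question, carry the gap over from the gas phase to the conductor-like model of acetonitrile unchanged and allow 0.9 kcal/mol, which covers eight cases of ten; the barriers themselves move at least twice as far: 1.8 kcal/mol in the median against 0.4 kcal/mol; how true the continuum model is lies outside these numbers. This pair's own move of the gap, 0.2 kcal/mol, lies within the 0.9 kcal/mol of eight in ten; the pair's order holds: the tert-butoxy member has the lower barrier in the gas phase and in the conductor-like model of acetonitrile.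

How often such an estimate holds was counted on some computed cases of the class; for further cases it may hold less often.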